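`C[CH:6](C)[C:8](O)(C#N)[OH:7]`

Bonds to account for: C6-H7, H7-O7, C6-C8 and C8-O7, all in this one reaction: `C[CH:6](C)[C:8](O)(C#N)[OH:7]>>N#C[C:8](O)=[O:7].C[CH2:6]C`. The steps classed with this one are steps that start from one molecule, taken from two public data sets and computed anew; they share one pattern of bonds with it: a carbon-hydrogen bond forms, a carbon-carbon bond breaks, a hydrogen-oxygen bond breaks and a carbon-oxygen single bond becomes a double bond. For the class it counts which bonds change and which of them share an atom, nothing else in the molecule; no member has more than 10 non-hydrogen atoms.

Note to self, start with the molecule. The reactant, `C[CH:6](C)[C:8](O)([OH:7])C#N`, has no ring as drawn, and none of the structures carries a formal charge. It is built round C8, a saturated carbon with four substituents: the hydroxyl group of O7, a second hydroxyl group, a cyano group and C6. C6 is the central carbon of an isopropyl group, with two methyl groups and one hydrogen of its own. H7 is the hydrogen of the O7 hydroxyl group. Counting along the chain from H7 through O7 and C8, C6 sits three bonds from H7. The step splits this one molecule into two. C6-H7 forms, H7-O7 breaks, C6-C8 breaks and C8-O7 rises to a double bond. At the saddle point the reacting atoms C6, C8, O7 and H7 make up a ring of four atoms. New in the products: propane, `C[CH2:6]C`, has C6 bearing the former H7 beside its original hydrogen, and the carboxylic acid `N#C[C:8](=[O:7])O` has C8 as its carbonyl carbon, with O7 as the doubly bonded oxygen.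

The two barriers are taken from the minimum at the reactant end of the path; one level serves throughout, B3LYP-D3(BJ)/def2-SVP, for geometries and harmonic frequencies too; free energies are for an ideal gas at 1 atm, 298.15 K; in this class one molecule passes through the saddle point. A free energy of activation holds more than the electronic barrier: the changes in zero-point energy and thermal enthalpy, and the entropy change times minus the temperature. For this step the calculation gives 78.6 kcal/mol in electronic energy and 73.3 kcal/mol in free energy: its correction is -5.3 kcal/mol. Taken alone the entropy term amounts to -0.3 kcal/mol; with one molecule, translation is kept and rotation nearly so, and what changes is vibration. Counted over 191 of the class's steps, the correction has a median of -5.2 kcal/mol; the middle four fifths reach from -6.4 kcal/mol to -3.9 kcal/mol; the step told here lies inside that range. With only the electronic barrier of a further step in hand: take off 5.2 kcal/mol, keep 1.3 kcal/mol as margin; at least four of five counted steps lay inside. Applied here the rule yields 73.4 kcal/mol, the calculation 73.3 kcal/mol; that leaves 0.1 kcal/mol, which is inside the margin.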